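A: Start from the drawing, `[H]/[N:8]=[CH:1]/C(C)C/[C:4](=[CH:6]\N)[CH3:3]`. C1 is the carbon of an imine whose nitrogen N8 carries one hydrogen. C6 is the end of a carbon-carbon double bond and bears an amino group. Its partner C4 bears the methyl group C3, and H3 is one of that methyl's hydrogens.

B: And between the two ends?

A: A carbon with a methyl branch and then a methylene link C1 to C4. C6-C1 forms, so a ring of five carbons closes in `[CH2:3]=[C:4]1CC(C)[CH:1]([NH2:8])[CH:6]1N`. N8-H3 forms and C3-H3 breaks. C4-C6 drops to a single bond, C3-C4 rises to a double bond, and C1-N8 drops to a single bond. The product has a methylene group outside the ring and two amino groups on neighbouring ring carbons.

B: What would somebody say who had only these drawings?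

A: The forecaster reasoned that the amino group on C6 would push electron density onto that carbon (a mistake, since in an enamine it goes to the far carbon, here C4) and that C1 would be the electrophilic end. It therefore expected the carbon-carbon bond to change before the hydrogen leaves C3. It pictured a path in two stages, one that would belong to the carbon-carbon bond and one that would belong to the hydrogen's move.

B: And the height, and the place of the saddle point?

A: The forecaster thought that breaking a strong bond from carbon to hydrogen would cost energy, and it thought that the amino group and the closure of the small ring would take some of that cost away. The saddle point was expected to be central.

B: Then to the calculation. What are the conventions?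

A: For the energies, barriers are counted from the minimum at the reactant end of the path; unless something else is named they are given in electronic energy, in the gas phase, at B3LYP-D3(BJ)/def2-SVP. For the bonds, charges are IAO charges and bond orders are Wiberg bond orders in the IAO basis.

B: The reacting atoms form a ring of six at the transition state. Where do H3 and the two carbons stand at the top?

A: At the summit, 38% into the stretch of the path in which the bonds change, the electronic energy at B3LYP-D3(BJ)/def2-SVP in the gas phase stands at 42.5 kcal/mol above the minimum at the reactant end of the path; C6-C1 is 2.37 Å long (bond order 0.28), N8-H3 is 1.21 Å long (0.57), C3-H3 is 1.54 Å long (0.33).

B: So how high is the climb?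

A: The path's own level yields a barrier in electronic energy above the minimum at the reactant end of the path at B3LYP-D3(BJ)/def2-SVP in the gas phase that comes to 42.5 kcal/mol. A single point on the same geometry yields a barrier in electronic energy above the minimum at the reactant end of the path at ωB97M-V/def2-TZVP//B3LYP-D3(BJ)/def2-SVP in the gas phase that comes to 49.6 kcal/mol.

B: Against the estimate from the drawings?

A: The blind forecast of 27.0 kcal/mol for the barrier in electronic energy above the minimum at the reactant end of the path at B3LYP-D3(BJ)/def2-SVP in the gas phase came out 15.5 kcal/mol too low.

B: Where on the path does that summit lie, judged by the bonds?

A: On its position, the blind forecast that the transition state would be central holds: judged by how far the bond changes have come, the transition state is central.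

B: Which of the two bonds moves ahead of the other?

A: As for the sequence, the forecast that C6-C1 would change before C3-H3 along the path has the numbers leaning against it: they put C3-H3 ahead, though not by enough on every measure for a firm call.

B: What about the number of stages?

A: The forecast that the path would run in two stages does not hold: the path runs in one stage.

B: Then look at the product end. How long is the ring bond there, and where is H3?

A: Close to the end of the stretch, 98% into the stretch of the path in which the bonds change, the electronic energy at B3LYP-D3(BJ)/def2-SVP in the gas phase stands at 13.4 kcal/mol above the minimum at the reactant end of the path; C6-C1 is 1.71 Å long (bond order 0.84), N8-H3 is 1.02 Å long (0.90), C3-H3 is 2.22 Å long (0.02).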